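Which bonds change in `CC1(C)O[O:2][CH:1](C)[NH:4]1>>CC(C)(O[OH:2])/[NH+:4]=[C-:1]/C`? I read the left side. The molecule is a five-membered ring. Its ring atoms are C1, O2, another oxygen, a carbon with two methyl groups, and N4. C1 carries a methyl group and the hydrogen H1. N4 carries one hydrogen of its own. O2 is bonded to the other oxygen. That is a peroxide link inside the ring. I count the bonds to hydrogen on this side: nine in three methyl groups, one on C1, one on N4. Eleven.

Now the right side. C1-O2 breaks. The ring is open. C1-H1 breaks too. O2-H1 forms. H1 has left carbon and is now on oxygen. C1-N4 rises to a double bond. I commit: one bond forms, two bonds break, one goes from single to double. Three of the four named atoms, C1, O2 and H1, trade bonds among themselves. N4 stands next to them. The oxygen-oxygen bond is drawn on both sides, and I leave it alone. The product is an open chain. At one end stands a hydroperoxide group, built from O2, H1 and the untouched oxygen. It hangs on the carbon with the two methyl groups. That carbon still holds N4. N4 bears a formal positive charge and keeps its hydrogen. C1 bears a formal negative charge and keeps its methyl group. C1 has two neighbours now, N4 and the methyl carbon.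

Next drawing: `CC(N)([NH2:9])[CH:12]1[O:11][CH:8]1C>>C[C@@]1(N)[NH2+:9][C@@H:8](C)[C@@H:12]1[O-:11]`. The second reaction starts from an epoxide. It holds a three-membered ring. The ring atoms are C8, O11 and C12. C8 carries a methyl group and a hydrogen. C12 carries a hydrogen and a side carbon. The side carbon bears a methyl group and two amino groups. One amino nitrogen is N9. The other has no label and takes no part. C8-N9 forms. C8-O11 breaks. I commit: one bond forms, one bond breaks. O11 stays on C12. New on the right is a four-membered ring. Its atoms are N9, C8, C12 and the side carbon. N9 keeps both hydrogens, has four bonds and bears a formal positive charge. O11 has one bond and bears a formal negative charge. The oxygen ring is gone, and a nitrogen ring stands in its place. Bonds to hydrogen on the left: six in two methyl groups, one on C8, one on C12, four on the two amino groups. Twelve. Every one of them is drawn again on the right, on the same atom.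

Now side by side. Alike: each reaction opens a ring at a carbon-oxygen bond. Each ends with a positive nitrogen and a negative atom in one neutral molecule. Each has methyl groups that only look on. Unlike: the first reaction ends as a chain, the second reaction closes a new ring. The negative charge is drawn on carbon in the first reaction, on oxygen in the second reaction. The first reaction has a peroxide link, the second reaction has none. The first reaction draws a new double bond, the second reaction draws single bonds throughout. On the hydrogens and on the count of molecules, in the first reaction a hydrogen is among the atoms whose bonds form or break, in the second reaction none is; both start from one molecule and end as one.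

All barriers here stand at ωB97M-V/def2-TZVP on geometries from B3LYP-D3(BJ)/def2-SVP in the gas phase; each barrier is counted from the minimum at the reactant end of the path. Temperature 298.15 K; zero-point and thermal terms from a frequency calculation at B3LYP-D3(BJ)/def2-SVP. The barrier of the first reaction, kind by kind, in kcal/mol: 51.3 (electronic energy), 46.7 (with zero-point energy), 47.0 (enthalpy), 46.6 (free energy, harmonic, 1 atm), 46.3 (free energy, low modes after Grimme, 1 M). The barrier of the second reaction, kind by kind, in kcal/mol: 49.8 (electronic energy), 47.9 (with zero-point energy), 47.7 (enthalpy), 48.1 (free energy, harmonic, 1 atm), 48.1 (free energy, low modes after Grimme, 1 M). A move of the standard state from 1 atm to 1 M changes neither free-energy barrier: one species goes in and one saddle point comes out in each reaction. The low modes' treatment after Grimme moves the first reaction's barrier by about -0.2 and the second's by about 0.0 kcal/mol in the last step, apart from the standard state.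

For the ring peroxide, whose H1 goes from C1 to O2, the first reaction's zero-point step, -4.6 kcal/mol, lies between the first and the last tenth of the 345 reactions from one molecule, where a hydrogen goes from carbon to oxygen: median -4.1, first and last tenth -5.2 and -2.9 kcal/mol. With the epoxide, where N9 joins C8 and every hydrogen stays put, the second reaction's zero-point step, -1.9 kcal/mol, lies between the first and the last tenth of the 5,257 reactions from one molecule with no hydrogen among the atoms whose bonds form or break: median -1.9, first and last tenth -3.3 and -0.8 kcal/mol. Ring peroxide beside epoxide, in the calculation adding zero-point energy moves the first reaction's barrier by -4.6 and the second reaction's by -1.9 kcal/mol: the first reaction's step is the lower by 2.7 kcal/mol. Back to my counts of bonds to hydrogen: the first reaction has eleven modes above 2,500 cm-1 in the reactant and ten at the saddle point; the second has twelve and twelve; in both the first count equals the number of bonds to hydrogen atoms. Keeping an eye on C1-H1, the bond to hydrogen that breaks, I note that of the two zero-point steps the modes above 2,500 cm-1 give -4.6 in the first reaction and -0.5 kcal/mol in the second, 4.1 kcal/mol apart, the lower in the first reaction; all other modes together give 0.0 in the first and -1.4 kcal/mol in the second. Hydrogen shift beside ring swap: as in 79 of 100 pairs of this kind, the reaction with a hydrogen among the atoms whose bonds form or break has the lower zero-point step. The modes above 2,500 cm-1 are the stretches of the bonds to hydrogen; in the first reaction the hydrogen whose bond breaks has no such stretch at the saddle point, and that stretch's zero-point energy comes off the barrier. For the peroxide opening and the epoxide opening, the first reaction's barrier is the higher by 1.5 kcal/mol in electronic energy and the lower by 1.8 kcal/mol in free energy (low modes after Grimme, 1 M): the two have changed places.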